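`[CH:7]#[N+:5][CH2-:4].C[C:6](C)=[CH:1]C(F)(F)F`

I start with what sits on the reacting atoms. C7 carries one hydrogen and is bonded to N5. C4 is a methylene end on N5 and holds the formal negative charge, while N5 holds the formal positive charge. In the alkene, C6 carries two methyl groups. C1 carries one hydrogen and the trifluoromethyl group. Here is the step as drawn: `[CH:7]#[N+:5][CH2-:4].C[C:6](C)=[CH:1]C(F)(F)F>>C[C:6]1(C)[CH:7]=[N:5][CH2:4][C@@H:1]1C(F)(F)F`. As drawn, from left to right, this step is a 1,3-dipolar cycloaddition of a nitrile ylide to an alkene. Two bonds form: C7-C6 and C4-C1. The product is a five-membered ring of C1, C4, N5, C7 and C6.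

I take the saddle point and the minima on both sides as optimised at B3LYP-D3(BJ)/def2-SVP. Every other level is a single point on those geometries. Two questions are open. How high is the barrier at each level? How far does each level stand from the geometry's own?

The setting, unless another is named: electronic energy, B3LYP-D3(BJ)/def2-SVP, the gas phase, with a barrier measured from the separated molecules. I begin with the geometry's own level. The calculation gives a barrier of 2.6 kcal/mol in electronic energy above the separated molecules at B3LYP-D3(BJ)/def2-SVP in the gas phase. The whole step comes out with a -70.4 kcal/mol reaction energy in electronic energy between the separate, relaxed molecules of the two sides at B3LYP-D3(BJ)/def2-SVP in the gas phase.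

Next I take B3LYP/def2-SVP. The step now shows a barrier of 10.1 kcal/mol in electronic energy above the separated molecules at B3LYP/def2-SVP//B3LYP-D3(BJ)/def2-SVP in the gas phase. Its two sides are separated by a -62.8 kcal/mol reaction energy in electronic energy between the separate, relaxed molecules of the two sides at B3LYP/def2-SVP//B3LYP-D3(BJ)/def2-SVP in the gas phase. Set against B3LYP-D3(BJ)/def2-SVP, B3LYP/def2-SVP//B3LYP-D3(BJ)/def2-SVP raises the barrier, counted from the separated molecules, by 7.5 kcal/mol; both barriers are in electronic energy in the gas phase.

Now I change the basis set and take B3LYP-D3(BJ)/6-31G(d). The two sides are separated by a -73.5 kcal/mol reaction energy in electronic energy between the separate, relaxed molecules of the two sides at B3LYP-D3(BJ)/6-31G(d)//B3LYP-D3(BJ)/def2-SVP in the gas phase. For the saddle point I get a barrier of 1.6 kcal/mol in electronic energy above the separated molecules at B3LYP-D3(BJ)/6-31G(d)//B3LYP-D3(BJ)/def2-SVP in the gas phase. The two partners also form a complex, and the calculation reports a barrier of 8.6 kcal/mol in electronic energy above the complex of the two partners at B3LYP-D3(BJ)/6-31G(d)//B3LYP-D3(BJ)/def2-SVP in the gas phase. One caution: in a basis of this size each partner borrows the other's basis functions once the two are close, which lowers the complex and the transition state by a few kcal/mol against the separated molecules (basis-set superposition).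

What about another pair of levels? I take M06-2X/6-31G(d). The step shows a barrier of 2.4 kcal/mol in electronic energy above the separated molecules at M06-2X/6-31G(d)//B3LYP-D3(BJ)/def2-SVP in the gas phase. Its two sides are separated by a -80.9 kcal/mol reaction energy in electronic energy between the separate, relaxed molecules of the two sides at M06-2X/6-31G(d)//B3LYP-D3(BJ)/def2-SVP in the gas phase. Set against B3LYP-D3(BJ)/def2-SVP, M06-2X/6-31G(d)//B3LYP-D3(BJ)/def2-SVP moves the barrier, counted from the separated molecules, by 0.2 kcal/mol: the two values count as about the same; both barriers are in electronic energy in the gas phase.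

And M06-2X/6-311+G(d,p)? Here I read a barrier of 3.8 kcal/mol in electronic energy above the separated molecules at M06-2X/6-311+G(d,p)//B3LYP-D3(BJ)/def2-SVP in the gas phase. The step as a whole carries a -75.9 kcal/mol reaction energy in electronic energy between the separate, relaxed molecules of the two sides at M06-2X/6-311+G(d,p)//B3LYP-D3(BJ)/def2-SVP in the gas phase. Set against B3LYP-D3(BJ)/def2-SVP, M06-2X/6-311+G(d,p)//B3LYP-D3(BJ)/def2-SVP raises the barrier, counted from the separated molecules, by 1.2 kcal/mol; both barriers are in electronic energy in the gas phase.

One level remains: PBE0-D3(BJ)/def2-TZVP. The saddle point comes out with a barrier of 4.3 kcal/mol in electronic energy above the separated molecules at PBE0-D3(BJ)/def2-TZVP//B3LYP-D3(BJ)/def2-SVP in the gas phase. The step as a whole carries a -75.6 kcal/mol reaction energy in electronic energy between the separate, relaxed molecules of the two sides at PBE0-D3(BJ)/def2-TZVP//B3LYP-D3(BJ)/def2-SVP in the gas phase. Set against B3LYP-D3(BJ)/def2-SVP, PBE0-D3(BJ)/def2-TZVP//B3LYP-D3(BJ)/def2-SVP raises the barrier, counted from the separated molecules, by 1.7 kcal/mol; both barriers are in electronic energy in the gas phase.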